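Two bonds have to be made in `C[C:6](C)=[S+:4][O-:3].COC(=O)[C:9](OC(C)=O)=[CH2:2]>>COC(=O)[C@:9]1(OC(C)=O)[C:6](C)(C)[S:4][O:3][CH2:2]1`: C6-C9 and O3-C2. Alongside them, C6-S4 and C9-C2 each drop to a single bond, and every atom of both partners stays in the product. As drawn, from left to right, this step is a 1,3-dipolar cycloaddition of a sulfine (a thiocarbonyl oxide) to an alkene. In the sulfine, C6 carries two methyl groups and a double bond to S4; S4 carries the formal positive charge and is bonded to O3, which carries the formal negative charge. In the alkene, C9 carries an ester group and an acetoxy group, and its double bond runs to C2, a methylene end. The three atoms C6, S4 and O3 therefore supply one part of the new ring, and C9 and C2 supply the other. The ring of the drawn product has five members, in the sequence C9, C6, S4, O3, C2 and back to C9. There, C6 and C9 each have four neighbours other than hydrogen, and one of the new bonds joins these two carbons. The other new bond joins O3 to the methylene carbon C2. The formal charges of the sulfine are gone in the drawn product, where S4 is a neutral sulfur bonded to C6 and O3.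

The two new bonds are followed by their lengths and bond orders. By bond order is meant the Wiberg bond order in the IAO basis. Several things are open. Where on the path does the transition state lie, and how far have the bond changes come there? How high is the barrier? Does the path pass through an intermediate? Do C6-C9 and O3-C2 change together or one after the other?

Energies now enter the account. What follows is electronic energy at B3LYP-D3(BJ)/def2-SVP in the gas phase wherever nothing else is named, with each barrier counted from the complex of the two partners. The path is followed from the reactant end, and the pair to look at is C6-C9 and O3-C2, the two contacts between the partners. In the calculation, at 3% of the stretch of the path in which the bonds change the electronic energy at B3LYP-D3(BJ)/def2-SVP in the gas phase is 7.1 kcal/mol above the complex of the two partners, with C6-C9 at 2.85 Å (bond order 0.04), O3-C2 at 2.46 Å (0.09).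

The next place to look is the top of the energy profile. The transition state lies at 47% of the stretch of the path in which the bonds change. Judged by how far the bond changes have come, the transition state is early. The climb to that saddle point comes out as a barrier of 17.9 kcal/mol in electronic energy above the complex of the two partners at B3LYP-D3(BJ)/def2-SVP in the gas phase. Beside it stands a barrier of 26.1 kcal/mol in electronic energy above the complex of the two partners at ωB97M-V/def2-TZVP//B3LYP-D3(BJ)/def2-SVP in the gas phase.

Does an intermediate interrupt the path? The path has a single stage. At what place in the stretch does each new bond reach the middle of its change? C6-C9 reaches half of its change at 62% of the stretch of the path in which the bonds change, and O3-C2 reaches half of its change at 48% of that stretch.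

The same two contacts are worth reading once more on the product side of the saddle point. Beyond the saddle point, at 76% of the stretch of the path in which the bonds change the electronic energy at B3LYP-D3(BJ)/def2-SVP in the gas phase is 2.5 kcal/mol above the complex of the two partners, with C6-C9 at 2.11 Å (bond order 0.63), O3-C2 at 1.53 Å (0.87). The point at 76% of that stretch is not the path's end: its energy stands 29.4 kcal/mol above the minimum at the product end of the path. Next comes a reaction energy of -26.9 kcal/mol in electronic energy between the minima at the two ends of the path at B3LYP-D3(BJ)/def2-SVP in the gas phase. The def2-SVP basis is too small for the bonds of oxidised sulfur. This step's reaction energy is better taken from ωB97M-V/def2-TZVP, which on the same geometries gives -24.1 kcal/mol.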